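Start with the groups that sit at the reacting atoms in the drawing: `COC[N+:8](=[CH2:9])[B-:1](F)(F)[CH2:3]/[CH:6]=[CH:2]/C>>COC[N:8]([CH2:9][C@H:2](C)[CH:6]=[CH2:3])[B:1](F)F`. As drawn, from left to right, this step is a transfer of the allyl group from boron to the imine carbon within the adduct of an allylborane with an imine, over a ring of six, giving an aminoborane.

On the left stands one molecule, neutral overall, with two formal charges inside it. N8 carries the formal plus charge and a methoxymethyl group, and its double bond runs to C9, a plain methylene end. B1 carries the formal minus charge and two fluorines, and it holds a butenyl chain through C3. The other end of that chain is C2, which bears a methyl group, and the double bond between C2 and C6 is drawn trans.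

On the right stands one molecule again, an aminoborane, with no formal charge on N8 or on B1. The new bond is C2-C9, joining the methyl-bearing alkene carbon to the methylene carbon of the imine. The bond that is gone is C3-B1, so the carbon chain is now attached through C2 and boron has three bonds. C6-C3 rises to a double bond, and C3 becomes a terminal methylene end. C2-C6 drops to a single bond. N8-C9 also drops to a single bond, which makes N8 an amine nitrogen. C2 is a stereocentre in the product, drawn with one configuration, and it bears the methyl group and the new vinyl group.

The class is one in which one molecule becomes another; both reaction energies are taken between the reactant and the product, each at its lowest located minimum, the reactant side's energy being taken off the product side's; geometries, harmonic frequencies and energies are all computed at B3LYP-D3(BJ)/def2-SVP in the gas phase. This step's reaction energy: -27.9 kcal/mol in electronic energy, -25.6 kcal/mol with zero-point energy; the correction is +2.3 kcal/mol. Zero-point energy is what vibrations hold even at absolute zero; as many molecules leave as entered, and what changes is how stiff the vibrations are. Whatever the class, over 14,077 computed steps in which one molecule becomes another, the largest with 26 non-hydrogen atoms, around a median of 0.0 kcal/mol, four in five of the corrections lie from -0.9 kcal/mol to +1.8 kcal/mol; for any such step of a class not counted here the electronic reaction energy stands as the estimate; margin 1.8 kcal/mol. Counting this class alone, 42 steps give a median correction of +1.8 kcal/mol, four in five between +1.4 kcal/mol and +2.2 kcal/mol; this step lies over that range. The finer rule puts the reaction energy with zero-point energy of a further step of the class at its electronic reaction energy plus 1.8 kcal/mol, margin 0.4 kcal/mol, as far as that range reaches from the median; such a margin covers the correction alone and says nothing of how accurate either reaction energy is. Worked on this step, the rule by the count of molecules keeps -27.9 kcal/mol; computed: -25.6 kcal/mol; 2.3 kcal/mol apart, outside the count's margin of 1.8 kcal/mol. The class's rule yields -27.9 kcal/mol plus 1.8 kcal/mol, that is -26.1 kcal/mol, and leaves 0.5 kcal/mol to the computed -25.6 kcal/mol: outside the class's margin of 0.4 kcal/mol; the nearer estimate is the class's.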